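Start with the structures, `C[C:3](=[CH2:8])[CH:2]=[O:4].CCS[CH:7]=[CH2:6]>>CCS[C@@H:7]1[O:4][CH:2]=[C:3](C)[CH2:8][CH2:6]1`, and ask which groups sit on or next to the reacting atoms. What do you find on the left-hand molecule? C3 carries a methyl group, and it is joined to the methylene end C8 and to the aldehyde carbon C2, which holds O4. And on the right-hand molecule? The ethylthio group sits on C7, and C6 is a methylene end. Which bonds must form? C8-C6 and O4-C7 form. C3-C2 rises to a double bond. C8-C3, C2-O4 and C6-C7 each drop to a single bond. The product you get has a ring of six atoms, with the methyl group on C3 and the ethylthio group on C7.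

The step drawn here, read from left to right, is a hetero-Diels-Alder reaction of a heterodiene with an alkene.

The saddle point and the minima on both sides were optimised at B3LYP-D3(BJ)/def2-SVP, and every other level you meet here is a single point on those geometries. At that saddle point the reacting atoms form a ring of six atoms, and its shape is endo, with the ethylthio group as the reference group. What is still open? How high is the barrier, how far does that number differ from level to level, and what happens to the reaction energy?

The setting, unless another is named: electronic energy, B3LYP-D3(BJ)/def2-SVP, the gas phase, with a barrier measured from the separated molecules.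

Begin with a new basis set under the same functional. With B3LYP-D3(BJ)/def2-SVP as the reference, B3LYP-D3(BJ)/6-31G(d)//B3LYP-D3(BJ)/def2-SVP moves the barrier, counted from the separated molecules, by no more than 0.7 kcal/mol, in electronic energy in the gas phase: the two values count as about the same.

Now take a different functional on the same basis set. With B3LYP-D3(BJ)/def2-SVP as the reference, PBE0-D3(BJ)/def2-SVP//B3LYP-D3(BJ)/def2-SVP gives a barrier, counted from the separated molecules, that is 2.7 kcal/mol lower, in electronic energy in the gas phase.

What about a third functional, used with two further basis sets? For the first of these, with B3LYP-D3(BJ)/def2-SVP as the reference, ωB97X-D/6-311+G(d,p)//B3LYP-D3(BJ)/def2-SVP gives a barrier, counted from the separated molecules, that is 7.6 kcal/mol higher, in electronic energy in the gas phase. For the second, with B3LYP-D3(BJ)/def2-SVP as the reference, ωB97X-D/def2-TZVP//B3LYP-D3(BJ)/def2-SVP gives a barrier, counted from the separated molecules, that is 8.6 kcal/mol higher, in electronic energy in the gas phase.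

How high, then, is the barrier itself? The barrier in electronic energy above the separated molecules in the gas phase, always with the saddle point and the minima on both sides as optimised at B3LYP-D3(BJ)/def2-SVP, comes to 10.0 kcal/mol at B3LYP-D3(BJ)/def2-SVP, 10.7 kcal/mol at B3LYP-D3(BJ)/6-31G(d), 7.3 kcal/mol at PBE0-D3(BJ)/def2-SVP, 17.6 kcal/mol at ωB97X-D/6-311+G(d,p) and 18.6 kcal/mol at ωB97X-D/def2-TZVP.

And what do you get for the two ends of the step? The calculation arrives at a -31.6 kcal/mol reaction energy at B3LYP-D3(BJ)/def2-SVP in the gas phase, in electronic energy, between the separate, relaxed molecules of the two sides. Next comes a -31.3 kcal/mol reaction energy at B3LYP-D3(BJ)/6-31G(d)//B3LYP-D3(BJ)/def2-SVP in the gas phase, in electronic energy, between the separate, relaxed molecules of the two sides. Then stands a -40.4 kcal/mol reaction energy at PBE0-D3(BJ)/def2-SVP//B3LYP-D3(BJ)/def2-SVP in the gas phase, in electronic energy, between the separate, relaxed molecules of the two sides. The last two entries are a -29.8 kcal/mol reaction energy at ωB97X-D/6-311+G(d,p)//B3LYP-D3(BJ)/def2-SVP in the gas phase, in electronic energy, between the separate, relaxed molecules of the two sides and a -28.7 kcal/mol reaction energy at ωB97X-D/def2-TZVP//B3LYP-D3(BJ)/def2-SVP in the gas phase, in electronic energy, between the separate, relaxed molecules of the two sides.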